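In `C[C:6]1=[C:3](C)[CH2:7][N:9]=[N:8][CH2:1]1>>C[C:6]([C:3](C)=[CH2:7])=[CH2:1].[N:9]#[N:8]` two bonds have to break, C7-N9 and C1-N8. What has to be made lies between atoms already joined: C7-C3 rises to a double bond, C6-C1 rises to a double bond, and N8-N9 rises to a triple bond. C3-C6 drops to a single bond.

What does the starting structure hold? The reactant `C[C:6]1=[C:3](C)[CH2:7][N:9]=[N:8][CH2:1]1` is a six-membered ring of four carbons and two nitrogens. N8 and N9 stand side by side, and N8-N9 is drawn as a double bond. C1 and C7 are methylene groups, with C1 bonded to N8 and C7 bonded to N9. C3 and C6 share the ring's carbon-carbon double bond, and each bears a methyl group.

How do the two halves of the ring relate? Read across the ring, the atoms pair up: C1 with C7 as methylene carbons, C6 with C3 as methyl-bearing carbons, N8 with N9 as nitrogens. The two halves carry the same groups.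

What comes away from the ring? With C7-N9 and C1-N8 broken, N8 and N9 are bonded only to each other, so they leave as dinitrogen, `N#N`. The carbons C1, C6, C3 and C7 remain as an open chain in that order, the diene `[CH2:1]=[C:6](C)[C:3](=[CH2:7])C`, with a double bond at each end and a single bond between C3 and C6. The methyl groups stay on C3 and C6.

How many steps does this take? One molecule gives two, and the ring opens at two places. C7-N9 and C1-N8 break in the same step, with one saddle point between the ring and the two products.

How high is that pass?

Energies are electronic, at B3LYP-D3(BJ)/def2-SVP; the barrier is counted from the minimum at the reactant end of the path; each number in a solvent rests on single points at the gas-phase geometries and is set against the gas phase; 0.5 kcal/mol or less counts as about the same. The calculation finds a barrier of 12.0 kcal/mol in the gas phase. Acetonitrile raises the barrier by 2.2 kcal/mol in the conductor-like model and raises it by 3.0 kcal/mol in SMD. Toluene raises the barrier by 1.2 kcal/mol in the conductor-like model and raises it by 1.7 kcal/mol in SMD. Acetonitrile leaves the barrier 1.0 kcal/mol above where toluene leaves it, both in the conductor-like model.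

By charge is meant the IAO charge. The labelled atoms are, as drawn, the ring carbons C1, C3, C6 and C7 and the ring nitrogens N8 and N9, and at them C7-N9 and C1-N8 break, C7-C3 rises to a double bond, C6-C1 rises to a double bond, N8-N9 rises to a triple bond and C3-C6 drops to a single bond. At the transition state the labelled atoms bear about as much charge, signs aside, as at the reactant end of the path. Take 100 steps computed alike whose labelled atoms bear about as much charge, signs aside, at the transition state: acetonitrile in the conductor-like model lowers the barrier in 55 of them, leaves it about the same in 33 and raises it in 12; this step is among the 12 with the higher barrier; in SMD acetonitrile raises this step's barrier.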